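How high is the barrier when this amine borane meets this imine, and what margin should I keep for a further step like it?

Let us begin with the reaction as drawn: `COC(=O)C[NH2+:3][BH3-:4].C/[CH:9]=[N:8]/C>>COC(=O)C[NH:3][BH2:4].C[CH2:9][NH:8]C`. On the left stands `[BH3-:4][NH2+:3]CC(=O)OC`. Its N3 carries H3, a second hydrogen and a methylene group, and that methylene group leads on to a methyl ester. Next to N3 sits B4, with H4 and two further hydrogens. N3 bears a formal positive charge and B4 a formal negative one. The partner is `C/[CH:9]=[N:8]/C`: C9 carries a methyl group and one hydrogen, N8 carries a methyl group and no hydrogen, and C9-N8 is drawn as a double bond.

The step drawn here, read from left to right, is a transfer of two hydrogens from an amine borane to an imine.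

H3 starts on N3 and ends on N8: H3-N3 breaks and H3-N8 forms. H4 starts on B4 and ends on C9: B4-H4 breaks and H4-C9 forms. C9-N8 drops to a single bond. New in `C[CH2:9][NH:8]C` are the bonds to H3 and H4: C9 now bears two hydrogens and N8 one. In `[BH2:4][NH:3]CC(=O)OC`, N3 now bears one hydrogen, B4 bears two, and neither atom has a formal charge.

In this class two molecules meet at the saddle point; its barriers here are measured from the separated molecules, at B3LYP-D3(BJ)/def2-SVP, on that level's own geometries and harmonic frequencies, each gas ideal at 1 atm, 298.15 K. A Gibbs free energy of activation adds to the electronic barrier the changes in zero-point energy, thermal enthalpy and, times minus the temperature, entropy. In electronic energy the barrier is 6.3 kcal/mol, in free energy 16.9 kcal/mol: this step's correction comes to +10.6 kcal/mol. Two molecules become one unit at the saddle point, so free motion turns into vibration: the entropy term alone comes to +13.0 kcal/mol. The class is counted over 84 steps: their median correction is +10.3 kcal/mol, and four in five of them fall between +9.1 kcal/mol and +11.7 kcal/mol; the step told here lies inside that range. To estimate a further step of this class, add 10.3 kcal/mol to its electronic barrier and expect to be within 1.4 kcal/mol, as for at least four in five counted steps. On this step the rule predicts 16.6 kcal/mol, the calculation finds 16.9 kcal/mol, 0.3 kcal/mol away, inside the margin. On the same geometries the more reliable ωB97M-V/def2-TZVP gives this step an electronic barrier of 14.3 kcal/mol.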